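`CC(C)C/[C:3]([CH2:1]C(C)C)=[O+:7]/[O-:5]`

Which bonds have to be made and broken here, H1-O5 and H1-C1? Read them off the reaction as drawn: `CC(C)C/[C:3]([CH2:1]C(C)C)=[O+:7]/[O-:5]>>CC(C)C/[C:3](=[CH:1]\C(C)C)[O:7][OH:5]`. As drawn, from left to right, this step is a 1,4-shift of a hydrogen from the syn alkyl group of a carbonyl oxide to its end oxygen. What is the molecule on the left? It is a carbonyl oxide: C3 is double-bonded to O7, O7 carries a formal positive charge and is single-bonded to O5, and O5 carries a formal negative charge. What sits on C3? Two isobutyl groups, and you look at one of them: its methylene carbon is C1, bonded to C3, to H1, to one further hydrogen and to an isopropyl group. What changes between these atoms? The H1-C1 bond breaks and the H1-O5 bond forms. C1-C3 rises to a double bond, and C3-O7 drops to a single bond. What do you have on the right? You have a vinyl hydroperoxide, with the formal charges on O7 and O5 gone: C1 now bears one hydrogen and the isopropyl group, C3 bears O7 and the remaining isobutyl group, and O5 now bears the former H1. The two barriers told here count from the reactant at its lowest located minimum; in this class one molecule passes through the saddle point; all at B3LYP-D3(BJ)/def2-SVP, geometries and harmonic frequencies too, as an ideal gas at 298.15 K and 1 atm. From electronic to Gibbs free energy a barrier adds three changes: zero-point energy, thermal enthalpy, and entropy times minus the temperature. This step has an electronic barrier of 16.7 kcal/mol; in free energy it stands at 14.4 kcal/mol: a correction of -2.3 kcal/mol. 52 of this class's steps give a median correction of -2.5 kcal/mol; their middle four fifths span -3.5 kcal/mol to -2.1 kcal/mol; the step told here lies inside that range. For a further step of the class: its electronic barrier less 2.5 kcal/mol, margin 1.0 kcal/mol: enough in at least four of five counted steps. The rule's answer for this step is 14.2 kcal/mol, the calculated barrier 14.4 kcal/mol; they part by 0.2 kcal/mol: inside the margin.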